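What the drawing offers at once is a boron and a nitrogen bonded to each other on one side, each bearing three hydrogens, and on the other a carbonyl carbon flanked by two carbon groups: `[BH3-:6][NH3+:3].C[C:4](CC1CCC1)=[O:7]>>[BH2:6][NH2:3].C[C@@H:4](CC1CCC1)[OH:7]`. As drawn, from left to right, this step is a transfer of two hydrogens from an amine borane to a carbonyl group. The amine borane `[BH3-:6][NH3+:3]` consists of B6 and N3 joined by one bond, with a formal negative charge on B6 and a formal positive charge on N3. The hydrogens that move are H6 on B6 and H3 on N3; the four remaining hydrogens stay on their atoms. The partner `C[C:4](=[O:7])CC1CCC1` is a ketone. Its carbonyl carbon C4 bears a methyl group on one side and, on the other, a methylene group that links it to a cyclobutane ring, a carbocycle of four atoms. None of the bonds of that ring changes in the step. In the ketone, C4 bears no hydrogen, and neither does O7, which is doubly bonded to C4. The hydrogen on boron goes to carbon: B6-H6 breaks and H6-C4 forms. The hydrogen on nitrogen goes to oxygen: H3-N3 breaks and H3-O7 forms. C4-O7 drops to a single bond. The alcohol `C[C@H:4]([OH:7])CC1CCC1` has on C4 a new hydroxyl group and a new hydrogen beside the methyl and methylene groups, four different substituents, drawn with one defined configuration. In `[BH2:6][NH2:3]`, B6 and N3 each bear two hydrogens, and neither atom carries a formal charge as drawn. The geometries come from B3LYP-D3(BJ)/def2-SVP; the barriers, electronic energies in the gas phase, count from the complex of the two partners. From the separated molecules this step's barrier at B3LYP-D3(BJ)/def2-SVP reads 0.7 kcal/mol; they first bind to a complex 13.0 kcal/mol below them, and from that complex the barriers here are counted. Keep basis-set superposition in mind: with a double-zeta basis, partners that sit close use each other's basis functions, so the complex and the saddle point both come out a few kcal/mol too low relative to the separated molecules. At B3LYP-D3(BJ)/def2-SVP this step's barrier is 13.7 kcal/mol, at ωB97M-V/def2-TZVP 17.7 kcal/mol: a move by +4.0 kcal/mol. Eight of ten of the 155 steps of its class computed alike show a move between +2.4 kcal/mol and +4.3 kcal/mol, with a median of +3.4 kcal/mol: this step lies inside that span. A next step of this class computed alike: its barrier at B3LYP-D3(BJ)/def2-SVP plus the class's median, give or take 1.0 kcal/mol, is what to expect at ωB97M-V/def2-TZVP: it held in eight of ten or more of these steps. On this step itself 13.7 kcal/mol with the median added gives 17.1 kcal/mol, 0.6 kcal/mol from the 17.7 kcal/mol at ωB97M-V/def2-TZVP: within that allowance; with nothing added the two barriers lie 4.0 kcal/mol apart; this step is one of the 155 steps counted.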